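Start with the ring in `C[C@@H:5]1[C:1](C2OCCO2)=[CH:7][CH2:9][S:6]1(=O)=O`. It has five atoms: the sulfur S6 and the carbons C5, C1, C7 and C9. S6 carries two oxygens on double bonds and is joined to C5 on one side and C9 on the other. A methyl group sits on C5, which also holds a hydrogen and is the one stereocentre of the ring as drawn. Next to it, C1 bears a dioxolane ring, attached through the carbon between that ring's two oxygens, and C1 is doubly bonded to C7. C7 holds one hydrogen, and C9 is a plain methylene. Both substituents stand at one end of the ring, and the other end, C7 and C9, carries hydrogens alone.

The whole step as drawn is `C[C@@H:5]1[C:1](C2OCCO2)=[CH:7][CH2:9][S:6]1(=O)=O>>C/[CH:5]=[C:1](\C1OCCO1)[CH:7]=[CH2:9].O=[S:6]=O`. Two sulfur-carbon bonds must go: C5-S6 breaks and C9-S6 breaks, and S6 leaves with its two oxygens as sulfur dioxide, `O=S=O`. The four carbons stay joined in a chain, and the bonding along that chain is reshuffled. C5-C1 rises to a double bond, C7-C9 rises to a double bond, and C1-C7 drops to a single bond. The open product, `[CH2:9]=[CH:7]/[C:1](=[CH:5]/C)C1OCCO1`, is a diene: a terminal methylene at C9, then C7, then C1 with the dioxolane ring, then C5 with its methyl. C5 is no longer a stereocentre in that product, and its double bond to C1 is drawn with a defined geometry. The dioxolane ring and the methyl group come through the step with their own bonds untouched.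

How high is the barrier to opening this ring? Each number in a solvent rests on single points at the gas-phase geometries, in electronic energy at B3LYP-D3(BJ)/def2-SVP, and is set against the gas phase; the barrier is counted from the minimum at the reactant end of the path; up to 0.5 kcal/mol counts as about the same. In the calculation the step faces a barrier of 17.9 kcal/mol in the gas phase. For acetonitrile, the conductor-like model raises the barrier by 2.1 kcal/mol; SMD raises it by 2.0 kcal/mol. For toluene, the conductor-like model raises the barrier by 1.2 kcal/mol; SMD raises it by 1.1 kcal/mol. Acetonitrile leaves the barrier 0.9 kcal/mol above where toluene leaves it, both in the conductor-like model. Charges are IAO charges. The labelled atoms are S6 and the ring carbons C5, C1, C7 and C9 of the drawn reactant: C5-S6 and C9-S6 break, C5-C1 and C7-C9 rise to double bonds, and C1-C7 drops to a single bond. Signs aside, the labelled atoms bear 0.64 e less charge at the transition state than at the reactant end of the path. In every 100 steps computed alike whose labelled atoms bear over 0.10 e less charge, signs aside, at the transition state, acetonitrile in the conductor-like model lowers the barrier in 31, raises it in 33 and leaves it about the same in 36: this step belongs to the 33 with the higher barrier; in SMD acetonitrile raises this step's barrier. B3LYP-D3(BJ)/def2-SVP puts this step's gas-phase barrier too low: on the same geometries ωB97M-V/def2-TZVP gives 32.7 kcal/mol.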